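The groups around the reacting atoms can be read off the drawing: `N#C[C@H]1N(CCC1)C([C@H]1NC[C@@H](c2c(OCC)cc(OC[CH:2]=[CH2:3])[c:9]c2OCC)C1)=O>>c1c2[c:9]([C@@H:2](CO2)[CH2:3])c(OCC)c(c1OCC)[C@H]1C[C@H](NC1)C(N1[C@@H](CCC1)C#N)=O`. C9 is a ring carbon with an unpaired electron, and its two ring neighbours bear an ethoxy group and the allyl ether oxygen. C2 is the inner carbon of the allyl double bond and is joined to the methylene next to that oxygen. C3 is the terminal methylene of the double bond.

As drawn, the step is an attack of an aryl radical on an allyl group that makes a five-membered ring.

Which bonds change? C2-C9 forms and C3-C2 becomes a single bond. In the product C3 carries the unpaired electron.

What would one expect from these structures? The forecaster reasoned that an aryl radical would add to a terminal alkene very easily. It reasoned that gaining a strong carbon-carbon sigma bond for an alkene pi bond should make the step strongly exothermic. It thought the transition state should be early, with the forming bond long. The forecaster judged that twisting the short tether to bring the alkene close to the radical orbital would be the main part of the barrier.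

What does the transition state look like? The optimised structure has C2-C9 at 2.24 Å at the saddle. The forecast of 2.28 Å for C2-C9 is 0.04 Å longer than the calculated value. The new bond has a C2-C9 distance of 1.53 Å at the product end. For the other bond, the three structures give C3-C2 at 1.32 Å at the start of the path, C3-C2 at 1.35 Å in the transition structure and C3-C2 at 1.48 Å at the end of the path.

What is the barrier? Both geometries and energies are those of a neural network potential named OrbMol v2. Values are gas-phase electronic energy, measured from the minimum at the start of the path. The calculation shows a 3.7 kcal/mol barrier. The blind guess of 5.5 kcal/mol for the barrier lies 1.8 kcal/mol over the calculated value. A single initial conformer underlies the barrier.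

Where does the step come out? The energy balance is a -31.1 kcal/mol reaction energy between the two end minima. The potential approximates ωB97M-V with def2-TZVPD.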